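`CC(=O)OC[C:3](=[O:5])[CH:2]=[C:9]=[O:10].[CH:8]#[CH:1]>>CC(=O)OC[c:3]1[o:5][cH:8][cH:1][c:9](=[O:10])[cH:2]1`

`CC(C)O[C:3](=[O:5])[CH:2]=[C:9]=[O:10].[CH:8]#[CH:1]>>CC(C)O[c:3]1[o:5][cH:8][cH:1][c:9](=[O:10])[cH:2]1`

One class holds both reactions shown: taken from left to right as drawn, either one is a [4+2] cycloaddition of an alpha-oxoketene with an alkyne to a 4H-pyran-4-one.

The single change between the two reactions is the group on C3: an acetoxymethyl group in the acetoxymethyl member, an isopropoxy group in the isopropoxy member. On the left-hand side of each reaction stand two molecules. One is the alpha-oxoketene, in which C3 carries O5 as a carbonyl oxygen and is joined to C2, and C2 is joined to the ketene carbon C9 with its oxygen O10. The other is the alkyne, with C8 and C1 joined by a triple bond. On the right-hand side stands one molecule, with a six-membered ring of C3, O5, C8, C1, C9 and C2, and with O10 as a carbonyl oxygen on C9. Two bonds form: O5-C8 and C9-C1. No pair of atoms bonded on the left-hand side is parted on the right-hand side. C3-C2 rises to a double bond, O5-C3 and C2-C9 each drop to a single bond, and the triple bond C8-C1 becomes a double bond. The acetoxymethyl group is bound to C3 through its methylene carbon, the isopropoxy group through its oxygen. On both sides of each reaction the group stands on C3, an atom whose bonds change, next to O5 and C2.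

Reactants and products keep the structures optimised at B3LYP-D3(BJ)/def2-SVP, at whichever level their energy is computed; for both members the reaction energy is taken between the separate, relaxed molecules of the two sides, right-hand side less left-hand side; a difference of 1.0 kcal/mol or less is too close to call; above that, the lower reaction energy is the more negative or less positive one; the four reaction energies are electronic energies, computed for the gas phase.

The reaction energies at B3LYP/def2-SVP are -57.5 kcal/mol (the acetoxymethyl member) and -45.0 kcal/mol (the isopropoxy member), so that the acetoxymethyl member lies 12.5 kcal/mol lower.

At B3LYP-D3(BJ)/def2-SVP, -61.4 kcal/mol is computed as the reaction energy of the acetoxymethyl member, -50.0 kcal/mol as that of the isopropoxy member: a difference of 11.4 kcal/mol, and the acetoxymethyl member lies lower.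

The isopropoxy member's reaction energy less the acetoxymethyl member's equals the energy of an exchange on paper, in which the isopropoxy member's reaction runs forwards and the acetoxymethyl member's backwards.

Putting B3LYP-D3(BJ)/def2-SVP in place of B3LYP/def2-SVP shifts the acetoxymethyl member's reaction energy by -3.9 kcal/mol and the isopropoxy member's by -5.0 kcal/mol: the difference goes from +12.5 kcal/mol to +11.4 kcal/mol, a change of 1.1 kcal/mol.

Within the class (333 counted pairs from 229 reactions), one reaction energy shifts by 6.0 kcal/mol and a pair's difference by 0.3 kcal/mol (median sizes); in eight pairs out of ten the difference changes by 0.9 kcal/mol at most; ranking is possible at B3LYP/def2-SVP for 228 pairs: at B3LYP-D3(BJ)/def2-SVP the ranking comes out the same in 212, opposite in none, too close to call in 16; this pair was itself counted.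

If a further pair from the class is to be judged, no correction is applied: the difference at B3LYP/def2-SVP is taken over at B3LYP-D3(BJ)/def2-SVP, and eight times out of ten that misses by 0.9 kcal/mol or less; the lower member stays the lower in 212 of 228 pairs that can be ranked; one reaction energy alone shifts by 6.0 kcal/mol in the median, at least double the 0.3 kcal/mol of a difference; the counts compare one setting with the other and give no verdict on either level.

This pair: a change of 1.1 kcal/mol in the difference, outside the 0.9 kcal/mol that covers eight pairs in ten; and the acetoxymethyl member keeps the lower reaction energy from B3LYP/def2-SVP to B3LYP-D3(BJ)/def2-SVP.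

How often such an estimate holds was counted on some computed cases of the class; for further cases it may hold less often.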